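`c1cc(S([N:8]2[CH2:5][C@@H:3]([c:2]3ccccc3)[NH:1][CH2:7][CH2:6]2)(=O)=O)ccc1F`

I begin with the rings. A saturated piperazine ring holds N1 and N8, a phenyl ring hangs from it at C3 through a single bond, and a fluorophenyl ring reaches it through a sulfonyl group on N8. Here is the molecule: `c1cc(S([N:8]2[CH2:5][C@@H:3]([c:2]3ccccc3)[NH:1][CH2:7][CH2:6]2)(=O)=O)ccc1F`. What happens here is a piperazine ring leaving its chair. I walk the ring first: N1-C3, C3-C5, C5-N8, N8-C6, C6-C7, C7-N1. Every atom of that loop takes part in the fold. H1 rides on N1, the phenyl ring rides on C3, and the sulfonyl group rides on N8. C5, C6 and C7 carry only hydrogens. The fluorophenyl ring stays out at the end of its sulfonyl arm, away from the loop. Both geometries and energies rest on OrbMol v2, which is a neural network potential. I put my questions down. Which way do H1 and C2 point at the start? Which shape does the ring fold into? Does the pucker change on the way? Does N1 keep its geometry, and does N8 keep its own? What does the motion cost, and where does it end? In the chair, H1 on N1 is axial and C2 on C3 is equatorial. From the chair the ring passes to a twist-boat. I follow the fold. The total pucker of the ring goes from 0.55 Å in the chair to 0.55 Å at the saddle point and to 0.69 Å in the twist-boat. Now I look at the nitrogens. The sum of the three bond angles at N1 is about 330° in the chair, 331° at the saddle and about 330° in the twist-boat. The sum of the three bond angles at N8 goes from about 345° in the chair to 358° at the saddle and to about 355° in the twist-boat. I turn to the energies. Counting starts at the starting form, with gas-phase electronic energy, except where stated. I find a barrier of 9.5 kcal/mol in electronic energy. A single starting conformer lies behind the barrier. The same step also carries a barrier of 9.1 kcal/mol in free energy at 298 K, low modes treated after Grimme. The potential mimics ωB97M-V in def2-TZVPD. The step ends 4.3 kcal/mol above its start in electronic energy. I also note a return barrier of 5.2 kcal/mol in electronic energy. In free energy at 298 K the end lies at 4.2 kcal/mol against the start. The inverted chair lies beyond this step and was left out.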